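Reading the structures as drawn, the groups near the reacting atoms are a bromine on one ketene and a fluorine with a methyl group on the other. In `BrC=[C:6]=[O:7]` the bromine stands on the end carbon, which also holds one hydrogen and is double-bonded to C6. C6 is the central carbon of this ketene, and its other double bond goes to O7. In `C[C:2](F)=[C:3]=O` the end carbon is C2, which holds the methyl group and the fluorine and has no hydrogen. C2 is double-bonded to C3, the central carbon of this ketene, and C3 has its other double bond to an oxygen that carries no label. The reaction as drawn is `BrC=[C:6]=[O:7].C[C:2](F)=[C:3]=O>>C[C@@:2]1(F)/[C:6](=C\Br)[O:7][C:3]1=O`. As drawn, from left to right, this step is a [2+2] cycloaddition of two ketenes to a 4-alkylidene beta-lactone (the diketene type).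

Two bonds form between the molecules. C2-C6 forms, joining the end carbon of the fluorine-bearing ketene to the central carbon of the bromine-bearing ketene. C3-O7 forms, joining the central carbon of the fluorine-bearing ketene to the oxygen of the bromine-bearing ketene. Within the molecules, C2-C3 drops to a single bond and C6-O7 drops to a single bond. The fluorine and the methyl group stand directly on C2, a reacting atom, while the bromine stands one carbon away from C6. None of the bonds to bromine, fluorine or the methyl group changes.

What is new in the product is a ring of four atoms: C2, C6, O7 and C3. C2 now bears four different groups and is a stereocentre, drawn in one configuration. O7 is the ring oxygen, C3 is a ring carbonyl carbon that keeps its unlabelled oxygen, and C6 carries a double bond out of the ring to the carbon with the bromine.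

Both barriers count from the separated molecules, at B3LYP-D3(BJ)/def2-SVP, with geometries and harmonic frequencies of that level, as ideal gases at 298.15 K and 1 atm each; in this class two molecules meet at the saddle point. Added here are the changes in zero-point energy and thermal enthalpy and the entropy term, which is minus the temperature times the change in entropy. This reaction's barrier: 11.8 kcal/mol in electronic energy, 25.2 kcal/mol in free energy; the correction is +13.4 kcal/mol. The entropy term alone comes to +13.1 kcal/mol: at the saddle point two molecules move as one unit, and free motion has turned into vibration. Four in five of 272 counted reactions of the class show a correction from +13.1 kcal/mol to +14.9 kcal/mol, median +14.0 kcal/mol; here it lies inside that range. For a further reaction of the class: its electronic barrier plus 14.0 kcal/mol, margin 0.9 kcal/mol: enough in at least four of five counted reactions. 11.8 kcal/mol plus 14.0 kcal/mol makes 25.8 kcal/mol; computed: 25.2 kcal/mol; the gap, 0.6 kcal/mol, lies inside the margin.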